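How high is the barrier when one ring system in this molecule swings past the other? Before any energy, look at the drawing: `c1nc(c(cn1)-c1c2[c:2]([n:8]cc1)[n:9](-[c:10]1[cH:4]cc(c[c:7]1[C:1](F)(F)[F:6])F)[n:3]c2)N`. You see a pyridine sharing an edge with a pyrazole, and an aminopyrimidine hangs from the pyridine, with its amino group on the carbon beside the link. N8 is the pyridine nitrogen, and it is bonded to C2. N9 is a pyrazole nitrogen, bonded to C2, to N3 and to C10 of a phenyl ring. Across that phenyl ring from C10 sits a fluorine. H4 is bonded to C4, and F6 is a fluorine on C1. No bond forms or breaks along the way, and start and end are drawn alike. Your task is to follow the two ring systems as they swing about their single link. The motion is a turn about the bond linking two aromatic rings, by way of the flat form. Every shape and energy you are about to read comes from one place. Both energies and geometries come from a neural network potential named OrbMol v2. Now study the atoms around the joint. What flanks N9-C10? Around N9-C10, C7 bears a trifluoromethyl group, C4 bears a hydrogen, C2 belongs to a fused ring and N3 is bare. And who must meet whom on the way through? Going through the plane brings C2 past C4 and N3 past C7. How far does the link have to turn? At the transition state the twist about N9-C10 comes to 0°; it is about 65° in the first minimum and about 60° in the second minimum. At the saddle point the torsion C2-N9-C10-C7 comes to 180°. Does the angle at N9 give way? In the first minimum the angle N3-N9-C10 is 122°, at the transition state 120°, in the second minimum 121°. What touches what at each edge? On the edge where C2 faces C4, the closest contact at the saddle point is N8···H4 at 2.10 Å. On the edge where N3 faces C7, the closest contact at the saddle point is N3···F6 at 2.67 Å. Does the trifluoromethyl group stay put? The group joined through C7-C1 turns as well, and the torsion angle C10-C7-C1-F6 measures 62° in the transition structure. Those shapes rest on a single reference level. The potential mimics ωB97M-V in def2-TZVPD. Now you can turn to the energies. Gas-phase electronic energy is meant, counted from the starting minimum, except where stated. The answer to the opening question is a climb of 5.6 kcal/mol in electronic energy to the saddle point, together with a free energy barrier of 6.8 kcal/mol at 298 K (Grimme's treatment of low modes). The path started from a single initial conformer. Where does the far side lie? End minus start comes to 0.1 kcal/mol in electronic energy, and the two count as level. In free energy at 298 K the end lies at 0.2 kcal/mol against the start. The passage with C2 facing C7 was not computed.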